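`[CH2:4]=[N+:3]=[N-:9].C[C:8](C)=[CH:7]Oc1ccccc1`

The ring I watch has five atoms, C4, N3, N9, C7 and C8, and it closes in this reaction: `[CH2:4]=[N+:3]=[N-:9].C[C:8](C)=[CH:7]Oc1ccccc1>>C[C:8]1(C)[CH2:4][N:3]=[N:9][C@H:7]1Oc1ccccc1`. The step drawn here, read from left to right, is a 1,3-dipolar cycloaddition of a diazo compound to an alkene. I read the partners atom by atom. C4 carries two hydrogens and N9 is the terminal nitrogen of the diazo compound. C8 carries the two methyl groups and C7 carries the phenoxy group. Two bonds form, C4-C8 and N9-C7. C4-N3 drops to a single bond. C8-C7 drops to a single bond. The drawing settles that much. It leaves me with questions about the saddle point. How high is it? Which number do I call the barrier? What happens to that number each time I change the kind of energy?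

I need a convention before I can answer. The level is ωB97M-V/def2-TZVP//B3LYP-D3(BJ)/def2-SVP in the gas phase, the energies are given in electronic energy and a barrier is counted from the separated molecules, unless something else is named. My starting point is a 21.7 kcal/mol barrier above the separated molecules, in electronic energy at ωB97M-V/def2-TZVP//B3LYP-D3(BJ)/def2-SVP in the gas phase.

Now I take the kinds of energy one at a time. Zero-point energy comes in now. With it I write a 23.5 kcal/mol barrier above the separated molecules, in electronic energy with zero-point energy at ωB97M-V/def2-TZVP//B3LYP-D3(BJ)/def2-SVP in the gas phase.

Enthalpy is my next stop. Here I write a 22.6 kcal/mol barrier above the separated molecules, in enthalpy at ωB97M-V/def2-TZVP//B3LYP-D3(BJ)/def2-SVP in the gas phase. A check at the geometry level comes straight after: the barrier, counted from the separated molecules, moves by 0.9 kcal/mol when enthalpy takes the place of electronic energy at B3LYP-D3(BJ)/def2-SVP in the gas phase: the two values count as about the same.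

I turn to free energy and keep every vibration harmonic. The calculation places the saddle point at a 35.7 kcal/mol barrier above the separated molecules, in free energy (harmonic, 1 atm) at ωB97M-V/def2-TZVP//B3LYP-D3(BJ)/def2-SVP in the gas phase.

The soft vibrations are my next concern. The treatment after Grimme places the entropy of each vibration between that of a harmonic oscillator and that of a free rotor, closer to the rotor the softer the vibration, while zero-point energy and enthalpy stay harmonic. Applying it, I note a 35.9 kcal/mol barrier above the separated molecules, in free energy (low modes after Grimme, 1 atm) at ωB97M-V/def2-TZVP//B3LYP-D3(BJ)/def2-SVP in the gas phase.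

The standard state is my final switch. I make it in the harmonic treatment and arrive at a 33.8 kcal/mol barrier above the separated molecules, in free energy (harmonic, 1 M) at ωB97M-V/def2-TZVP//B3LYP-D3(BJ)/def2-SVP in the gas phase. I make it in the Grimme treatment and arrive at a 34.0 kcal/mol barrier above the separated molecules, in free energy (low modes after Grimme, 1 M) at ωB97M-V/def2-TZVP//B3LYP-D3(BJ)/def2-SVP in the gas phase.

Now I follow the step to its end. The product is a five-membered ring with two methyl groups on one carbon and a phenoxy group on the neighbouring carbon. The step has a -24.3 kcal/mol reaction energy between the minima at the two ends of the path, in electronic energy at B3LYP-D3(BJ)/def2-SVP in the gas phase. The step has a -32.5 kcal/mol reaction energy between the minima at the two ends of the path, in electronic energy at ωB97M-V/def2-TZVP//B3LYP-D3(BJ)/def2-SVP in the gas phase.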